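Read `N#CC/[CH:7]=[CH:4]/[CH2:2][SiH3:1]>>N#CC[C@H:7]([CH:4]=[CH2:2])[SiH3:1]` for what has to change: Si1-C7 forms and Si1-C2 breaks, so the silyl group moves from C2 to C7. Along the carbon chain, C2-C4 rises to a double bond and C4-C7 drops to a single bond. The cyano group and its methylene stay attached to C7 on both sides of the drawing.

As drawn, from left to right, this step is a 1,3-silyl shift of an allylsilane.

The word barrier alone tells a careful reader very little, and three things have to be known. What kind of energy is being quoted? From which point is it counted? And where does the step end?

The convention comes ahead of the number: what follows is electronic energy at ωB97M-V/def2-TZVP on geometries from B3LYP-D3(BJ)/def2-SVP in the gas phase wherever nothing else is named, with each barrier counted from the reactant at its lowest located minimum. For this saddle point, the calculation gives a barrier of 49.4 kcal/mol in electronic energy above the reactant at its lowest located minimum at ωB97M-V/def2-TZVP//B3LYP-D3(BJ)/def2-SVP in the gas phase.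

Bare electronic energy leaves out the vibrations of the molecule, so what does the zero-point term do? Going from electronic energy to electronic energy with zero-point energy at B3LYP-D3(BJ)/def2-SVP in the gas phase lowers the barrier, counted from the reactant at its lowest located minimum, by 1.1 kcal/mol. Counted with that term, the step has a barrier of 48.3 kcal/mol in electronic energy with zero-point energy above the reactant at its lowest located minimum at ωB97M-V/def2-TZVP//B3LYP-D3(BJ)/def2-SVP in the gas phase.

What happens on the way to enthalpy? Going from electronic energy to enthalpy at B3LYP-D3(BJ)/def2-SVP in the gas phase lowers the barrier, counted from the reactant at its lowest located minimum, by 1.5 kcal/mol. The step now has a barrier of 47.9 kcal/mol in enthalpy above the reactant at its lowest located minimum at ωB97M-V/def2-TZVP//B3LYP-D3(BJ)/def2-SVP in the gas phase.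

And what of free energy? Going from electronic energy to free energy (harmonic, 1 atm) at B3LYP-D3(BJ)/def2-SVP in the gas phase moves the barrier, counted from the reactant at its lowest located minimum, by 0.4 kcal/mol, which counts as about the same. In this count the step has a barrier of 49.0 kcal/mol in free energy (harmonic, 1 atm) above the reactant at its lowest located minimum at ωB97M-V/def2-TZVP//B3LYP-D3(BJ)/def2-SVP in the gas phase.

Does the treatment of the low modes change the answer? Here the step carries a barrier of 49.0 kcal/mol in free energy (low modes after Grimme, 1 atm) above the reactant at its lowest located minimum at ωB97M-V/def2-TZVP//B3LYP-D3(BJ)/def2-SVP in the gas phase.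

One reference remains to be checked. For dissolved species, the standard state is the fixed reference concentration at which each species is taken to stand when its free energy is quoted. On that reference the harmonic count gives a barrier of 49.0 kcal/mol in free energy (harmonic, 1 M) above the reactant at its lowest located minimum at ωB97M-V/def2-TZVP//B3LYP-D3(BJ)/def2-SVP in the gas phase. The final free-energy entry is a barrier of 49.0 kcal/mol in free energy (low modes after Grimme, 1 M) above the reactant at its lowest located minimum at ωB97M-V/def2-TZVP//B3LYP-D3(BJ)/def2-SVP in the gas phase.

Now the starting point has to be examined. One molecule takes part in this step. The path also has a minimum of its own at its reactant end, and from there the step has a barrier of 48.8 kcal/mol in electronic energy above the minimum at the reactant end of the path at ωB97M-V/def2-TZVP//B3LYP-D3(BJ)/def2-SVP in the gas phase.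

Where does the step lead?

The path has a reaction energy in electronic energy between the minima at the two ends of the path at B3LYP-D3(BJ)/def2-SVP in the gas phase that comes to 3.1 kcal/mol.

The step has a reaction energy in electronic energy between the minima at the two ends of the path at ωB97M-V/def2-TZVP//B3LYP-D3(BJ)/def2-SVP in the gas phase that comes to 2.9 kcal/mol.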